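Look first at what sits on the reacting atoms. In `[CH:3]#[N+:6][NH-:2]` the carbon end C3 carries one hydrogen, the central N6 bears the formal positive charge, and N2 carries one hydrogen and the formal negative charge. In `COB(OC)/[CH:4]=[CH:5]/C` the alkene carbon C4 bears the boron atom with its two methoxy groups, and C5 bears a methyl group, the two groups being trans across the double bond. Which bonds must change? C3-C4 forms and N2-C5 forms. The product `COB(OC)[C@@H]1C=NN[C@H]1C` therefore holds a ring of five atoms.

What would you say with no computer at hand? The forecaster reasoned that this dipole has no aryl groups to spread its charge and should be eager to add. It thought that the boron group makes the alkene only a weak partner, so it expected a barrier somewhat above those of the most reactive alkenes. For the reaction energy the forecaster argued that two pi bonds are traded for two sigma bonds. It also reasoned that the dipole would shed its charge separation, and it expected a strong release of energy.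

Now you need a convention: unless something else is named, an energy here is an electronic energy at ωB97M-V/def2-TZVP on geometries from B3LYP-D3(BJ)/def2-SVP in the gas phase, and a barrier is counted from the separated molecules. For this saddle point the calculation finds a barrier of 5.0 kcal/mol in electronic energy above the separated molecules at ωB97M-V/def2-TZVP//B3LYP-D3(BJ)/def2-SVP in the gas phase. On the height of the climb, the blind forecast of 13.0 kcal/mol for the barrier in electronic energy above the separated molecules at ωB97M-V/def2-TZVP//B3LYP-D3(BJ)/def2-SVP in the gas phase lies 8.0 kcal/mol over the calculated value. The two sides of the equation are separated by a -65.9 kcal/mol reaction energy in electronic energy between the separate, relaxed molecules of the two sides at ωB97M-V/def2-TZVP//B3LYP-D3(BJ)/def2-SVP in the gas phase. The blind forecast of -46.0 kcal/mol for the reaction energy in electronic energy between the separate, relaxed molecules of the two sides at ωB97M-V/def2-TZVP//B3LYP-D3(BJ)/def2-SVP in the gas phase lies 19.9 kcal/mol over the calculated value.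

From where else can you count? The two partners form a complex, and from there you get a barrier of 11.7 kcal/mol in electronic energy above the complex of the two partners at ωB97M-V/def2-TZVP//B3LYP-D3(BJ)/def2-SVP in the gas phase.

What do other levels make of the same geometries? Side by side, the barrier in electronic energy above the separated molecules in the gas phase, always with the saddle point and the minima on both sides as optimised at B3LYP-D3(BJ)/def2-SVP, comes to 1.5 kcal/mol at B3LYP-D3(BJ)/def2-SVP, 8.2 kcal/mol at B3LYP/6-31G(d), 3.0 kcal/mol at M06-2X/6-31G(d), 5.4 kcal/mol at ωB97X-D/6-311+G(d,p) and 5.0 kcal/mol at ωB97M-V/def2-TZVP. As a shift, set against B3LYP-D3(BJ)/def2-SVP, B3LYP/6-31G(d)//B3LYP-D3(BJ)/def2-SVP raises the barrier, counted from the separated molecules, by 6.7 kcal/mol, both in electronic energy in the gas phase.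

And a surrounding medium? For acetonitrile, going from the gas phase to the SMD (solvation model based on density) continuum model of acetonitrile at B3LYP-D3(BJ)/def2-SVP, in electronic energy, raises the barrier, counted from the separated molecules, by 1.3 kcal/mol. For toluene, going from the gas phase to the SMD (solvation model based on density) continuum model of toluene at B3LYP-D3(BJ)/def2-SVP, in electronic energy, moves the barrier, counted from the separated molecules, by 0.3 kcal/mol, which counts as about the same.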